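On seeing the two structures, the forecaster pictured a single event in which the amine adds its nitrogen and its hydrogen across the double bond of the other molecule. The forecaster reasoned that the four reacting atoms would be forced into a tight ring with poor overlap for the shift of the hydrogen. It reasoned that such an arrangement should cost a good deal of energy whatever the reaction gives back. The forecaster thought the methyl, amino and hydroxyl groups would help somewhat, and it expected the ring to remain the main cost, so it guessed its barrier on those grounds. For the hydrogen, the forecaster expected a position roughly midway between the nitrogen it leaves and the nitrogen it joins, with the old bond stretched and the new one still longer than the old. The forecaster judged that the reaction should release some energy but not a great amount, so it expected a central transition state.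

What has to be known before any of this can be tested? To begin with, who is who: partner A is `C[NH:6]C`, which bears H6 and N6, and partner B is `N/[N:7]=[N:4]\O`, which bears N4 and N7. The drawn structures say what must happen. N6-H6 breaks, H6-N4 forms, N6-N7 forms, and N4-N7 drops to a single bond. The reacting atoms form a ring of four atoms at the saddle point.

Where does the hydrogen stand on its way? At the start the optimised geometry has N6-H6 at 1.02 Å at the reactant end of the path. The saddle point shows N6-H6 at 1.51 Å at the transition state. On this stretched bond, the forecast of 1.25 Å for N6-H6 came out 0.26 Å too short. And how close has H6 come to its new nitrogen? The same geometry has H6-N4 at 1.16 Å, against H6-N4 at 1.02 Å at the product end of the path. The blind forecast of 1.30 Å for H6-N4 at the transition state came out 0.14 Å too long, which counts as a hit.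

What of the bond between the two heavy atoms? In the calculation it appears as N6-N7 at 2.17 Å, and the path ends with N6-N7 at 1.43 Å at the product end of the path.

Lengths say where atoms are; how far has the bonding itself changed? A convention is needed here: bond orders are Wiberg bond orders in the IAO basis and charges are IAO charges, at B3LYP-D3(BJ)/def2-SVP. By that count N6-H6 has made 66% of its change in bond order at the transition state, and H6-N4 has made 65% of its change in bond order. For the nitrogen-nitrogen contact, N6-N7 has made 42% of its change in bond order. The former double bond appears as N4-N7 with a bond order of 1.25. On average the three forming and breaking bonds stand at 57% of their change in bond order. As to the place of the saddle point along the way, the blind forecast that the transition state would be central holds: this is a central transition state.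

How high is the climb, and on what scale is it counted? The convention comes first: unless something else is named, an energy here is an electronic energy at ωB97M-V/def2-TZVP on geometries from B3LYP-D3(BJ)/def2-SVP in the gas phase, and a barrier is counted from the separated molecules. What does it cost each molecule to take up its shape at the saddle point? Here the electronic distortion energy of partner A at B3LYP-D3(BJ)/def2-SVP in the gas phase, 60.3 kcal/mol, is larger than that of partner B, 14.3 kcal/mol. Against this cost stands an electronic interaction energy of -17.9 kcal/mol between the two distorted partners at the transition state at B3LYP-D3(BJ)/def2-SVP in the gas phase. On the level of the geometries themselves the result is a barrier of 56.8 kcal/mol in electronic energy above the separated molecules at B3LYP-D3(BJ)/def2-SVP in the gas phase. The refined energy yields a barrier of 69.4 kcal/mol in electronic energy above the separated molecules at ωB97M-V/def2-TZVP//B3LYP-D3(BJ)/def2-SVP in the gas phase. Regarding this height, the blind forecast of 38.0 kcal/mol for the barrier in electronic energy above the separated molecules at ωB97M-V/def2-TZVP//B3LYP-D3(BJ)/def2-SVP in the gas phase came out 31.4 kcal/mol too low.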